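How high is the barrier of `O=c1o[cH:1][cH:7][cH:9][cH:4]1.c1csc([CH:6]=[CH2:2])c1>>O=C1O[C@@H:1]2[CH:7]=[CH:9][C@H:4]1[C@@H:6](c1cccs1)[CH2:2]2`, and what does its transition state look like?

The forecaster reasoned that the six-membered ring on the left would act as the diene and that the vinyl group on the right would act as the dienophile. As drawn, from left to right, this step is a Diels-Alder reaction of a 2-pyrone with an alkene. Partner A is `O=c1[cH:4][cH:9][cH:7][cH:1]o1`, which bears C1, C4, C7 and C9, and partner B is `[CH2:2]=[CH:6]c1cccs1`, which bears C2 and C6.

Read the atoms off the drawing with me. C1 is the ring carbon bonded to the ring oxygen, and C4 is the ring carbon bonded to the carbonyl carbon. C6 bears the thiophene ring, and C2 is the methylene end of the vinyl group. Two bonds form, C4-C6 and C1-C2. As drawn, C9-C7 rises to a double bond, while C4-C9, C7-C1 and C6-C2 each drop to a single bond.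

With those atoms in view, follow the forecaster a little further. The forecaster reasoned that C2 would carry the larger frontier coefficient of the vinyl group, so its bond to C1 should be considerably advanced. It reasoned that the thiophene ring would delocalize the character building up at C6 and that this centre would lag behind. The lactone should polarize the diene as well, and C4 should pair late with C6. The forecaster expected C1-C2 to be clearly shorter than C4-C6, with C1-C2 near a typical forming bond and C4-C6 stretched beyond it.

The forecaster reasoned that the ring would have to give up a good part of its stabilization, and it expected the lactone and the thiophene ring to repay that cost only in part. It judged those terms against each other to reach a figure for the barrier. The forecaster pictured both bonds as partly formed and neither near its final length, and it concluded that the transition state would sit near the middle of the reaction coordinate.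

Now set the calculation beside that reasoning, item by item, starting with the saddle point itself. The optimised structure has C1-C2 measuring 1.95 Å at the transition state. The forecast of 2.18 Å for C1-C2 turned out 0.23 Å too long. Turning to the bond at the carbon that bears the thiophene ring, the same structure has C4-C6 measuring 2.62 Å. The forecast of 2.42 Å for C4-C6 turned out 0.20 Å too short. For scale, the path ends with C1-C2 measuring 1.54 Å at the product end of the path and C4-C6 measuring 1.58 Å.

Lengths need a second measure beside them. Bond orders are Wiberg bond orders in the IAO basis and charges are IAO charges, at B3LYP-D3(BJ)/def2-SVP. In those terms the saddle point carries a C1-C2 bond order of 0.53 at the transition state and a C4-C6 bond order of 0.21. Within the ring the calculation has a C9-C7 bond order of 1.46, a C4-C9 bond order of 1.43 and a C7-C1 bond order of 1.28. The vinyl unit has a C6-C2 bond order of 1.39. Expressed as progress, C1-C2 has made 54% of its change in bond order, and C4-C6 has made 23% of its change in bond order. The two forming bonds have made 38% of their change in bond order on average, with a synchronicity of 0.59 at the transition state. The blind forecast that the transition state would be central does not hold: the saddle point is early. The path runs in one stage, and along the path C4-C6 lags behind C1-C2.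

What passes between the two molecules on the way there? Between their frontier orbitals, the gap from the HOMO of partner B to the LUMO of partner A at B3LYP-D3(BJ)/def2-SVP, 4.1 eV, is smaller than the gap from the HOMO of partner A to the LUMO of partner B at B3LYP-D3(BJ)/def2-SVP, 5.4 eV. Partner B has given up 0.09 e of charge at the transition state, and partner A has taken up 0.09 e of charge at the transition state.

Energies come next, and their terms need fixing. The level is ωB97M-V/def2-TZVP//B3LYP-D3(BJ)/def2-SVP in the gas phase, the energies are given in electronic energy and a barrier is counted from the separated molecules, unless something else is named. For the whole step, the calculation has a -28.6 kcal/mol reaction energy between the separate, relaxed molecules of the two sides, in electronic energy at ωB97M-V/def2-TZVP//B3LYP-D3(BJ)/def2-SVP in the gas phase. What does reaching the saddle point cost each molecule? The electronic distortion energy of partner A at B3LYP-D3(BJ)/def2-SVP in the gas phase, 21.9 kcal/mol, is larger than that of partner B, 10.7 kcal/mol. Against that cost stands an electronic interaction energy of -19.4 kcal/mol between the two distorted partners at the transition state at B3LYP-D3(BJ)/def2-SVP in the gas phase.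

Now the height itself. On the geometries optimised at B3LYP-D3(BJ)/def2-SVP, the saddle point's and those of the minima on both sides, the barrier in electronic energy above the separated molecules in the gas phase comes to 13.1 kcal/mol at B3LYP-D3(BJ)/def2-SVP, 23.7 kcal/mol at B3LYP/6-31G(d), 10.3 kcal/mol at PBE0-D3(BJ)/def2-SVP, 13.1 kcal/mol at PBE0-D3(BJ)/def2-TZVP and 19.2 kcal/mol at ωB97M-V/def2-TZVP. The blind forecast of 23.0 kcal/mol for the barrier in electronic energy above the separated molecules at ωB97M-V/def2-TZVP//B3LYP-D3(BJ)/def2-SVP in the gas phase turned out 3.8 kcal/mol too high.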